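`COC(=O)c1ccc([C@@H:4]2[CH:8]=[CH:7][CH2:6]2)cc1`

The bonds that have to be made and broken here lie among C4, C6, C7 and C8: keep your eye on those four labels in this reaction, `COC(=O)c1ccc([C@@H:4]2[CH:8]=[CH:7][CH2:6]2)cc1>>COC(=O)c1ccc(/[CH:4]=[CH:8]/[CH:7]=[CH2:6])cc1`. The step drawn here, read from left to right, is an electrocyclic ring opening of a cyclobutene.

What does the left side hold? A ring of four carbons, running C4, C8, C7, C6 and back to C4. C8 and C7 share the ring's double bond. C6 is a methylene carbon with two hydrogens. C4 is the one substituted ring carbon: it carries one hydrogen and a benzene ring, and it is a stereocentre as drawn. And that benzene ring? It is joined to C4 at one carbon and carries a methyl ester group at the carbon opposite.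

What has to change? C4-C6 breaks, and it is the one bond that is lost. No new bond forms between atoms that stood apart. The remaining changes are changes of order along the same carbon skeleton: C8-C7 drops to a single bond, C4-C8 rises to a double bond, and C7-C6 rises to a double bond.

What is new on the right? An open chain of four carbons with double bonds at C4-C8 and C7-C6, drawn trans across C4-C8. C4 now bears the benzene ring and one hydrogen, C8 and C7 bear one hydrogen each, and C6 stands as a methylene end.

On geometries from B3LYP-D3(BJ)/def2-SVP throughout: electronic energies in the gas phase, with barriers from the reactant at its lowest located minimum. +0.1 kcal/mol: by so much this step's barrier moves from B3LYP/def2-SVP, 27.4 kcal/mol, to B3LYP-D3(BJ)/def2-SVP, 27.5 kcal/mol. That move has a median of -0.7 kcal/mol in its class (208 steps computed alike) and runs from -1.0 kcal/mol to +0.1 kcal/mol in eight of ten: this step lies at the upper edge of that span. A next step of this class computed alike: its barrier at B3LYP/def2-SVP plus the class's median, give or take 0.8 kcal/mol, is what to expect at B3LYP-D3(BJ)/def2-SVP: it held in eight of ten or more of these steps. For this step the sum is 26.7 kcal/mol and the barrier at B3LYP-D3(BJ)/def2-SVP 27.5 kcal/mol: 0.8 kcal/mol apart, within the allowance.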